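`CC[n:4]1[n:9][c:3](-c2ccoc2)[o:8][c:6]1=O`

The bonds to account for are C3-O8 and N4-C6, in `CC[n:4]1[n:9][c:3](-c2ccoc2)[o:8][c:6]1=O>>CC[N-:4][N+:9]#[C:3]c1ccoc1.O=[C:6]=[O:8]`. The step drawn here, read from left to right, is a loss of carbon dioxide from a 1,3,4-oxadiazol-2(3H)-one to a nitrile imine. The left side is one molecule with a five-membered ring. Going round it, N4 is bonded to N9, N9 is double-bonded to C3, C3 is bonded to O8, O8 to C6, and C6 back to N4. C6 also carries a carbonyl oxygen outside the ring, N4 carries an ethyl group, and C3 carries a furan ring, attached through a carbon that is not next to the furan oxygen. The right side has two molecules. C3-O8 breaks and N4-C6 breaks. C6, O8 and the carbonyl oxygen leave as carbon dioxide, `O=[C:6]=[O:8]`, in which O8 is double-bonded to C6. The other product, `CC[N-:4][N+:9]#[C:3]c1ccoc1`, is an open chain: the ethyl group sits on N4, which bears a negative charge, N4 is bonded to N9, which bears a positive charge, and N9 is triple-bonded to C3, where the ring had a double bond. C3 has two neighbours, N9 and the furan carbon; C6 also has two, O8 and the carbonyl oxygen. No pair of atoms that stands apart on the left is bonded on the right. Each reaction energy is taken between the separate, relaxed molecules of the two sides; electronic energies in the gas phase are used throughout; one set of geometries, optimised at B3LYP-D3(BJ)/def2-SVP, serves both levels. The reaction energy of this step is 48.8 kcal/mol at B3LYP-D3(BJ)/def2-SVP, 52.4 kcal/mol at ωB97M-V/def2-TZVP; the shift is +3.6 kcal/mol. For this class (111 counted steps), the shift has its median at +4.0 kcal/mol; +3.3 kcal/mol to +4.9 kcal/mol holds eight of ten; this step is among those counted and lies inside that span. Given a further step of the class, the estimate of the reaction energy at ωB97M-V/def2-TZVP is the value at B3LYP-D3(BJ)/def2-SVP plus 4.0 kcal/mol, with a margin of 0.9 kcal/mol (how far the span above reaches from its median); that margin is on the change of level alone. For this step the rule yields 48.8 kcal/mol plus 4.0 kcal/mol, that is 52.8 kcal/mol, where ωB97M-V/def2-TZVP gives 52.4 kcal/mol; the difference, 0.4 kcal/mol, is inside the margin.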